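Two new bonds have to be made in `C/[N+:7]([O-:3])=[CH:6]/c1ccccc1F.C[C:8]#[C:2]C(F)(F)F>>C[N:7]1[O:3][C:8](C)=[C:2](C(F)(F)F)[C@@H:6]1c1ccccc1F`: C6-C2 and O3-C8. Two bonds already present change as well, as drawn: C6-N7 drops to a single bond, and the triple bond C2-C8 drops to a double bond. As drawn, from left to right, this step is a 1,3-dipolar cycloaddition of a nitrone to an alkyne.

Take the left-hand partner atom by atom. N7 carries a methyl group and the formal positive charge, and it is joined to O3, which carries the formal negative charge. C6, double-bonded to N7, bears one hydrogen and a phenyl ring with a fluorine on it. In the alkyne, C8 carries a methyl group and C2 carries the trifluoromethyl group. The labels pair the ends of the two molecules: O3 goes to C8, the carbon with the methyl group, and C6 goes to C2, the carbon with the trifluoromethyl group. On the right-hand side of the drawing, both formal charges are gone. The drawn product holds a five-membered ring. N7 and C8 keep their methyl groups, C2 keeps its trifluoromethyl group, and C6 keeps its hydrogen and its fluorinated ring.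

What the drawings leave open is the energy along this path. Two conventions hold from here on. The setting, unless another is named: electronic energy, B3LYP-D3(BJ)/def2-SVP, the gas phase, with a barrier measured from the complex of the two partners. The charges are IAO charges and the bond orders are of Wiberg's kind, in the IAO basis.

How high is the climb to the transition state? The calculation finds a 17.1 kcal/mol barrier at B3LYP-D3(BJ)/def2-SVP in the gas phase, in electronic energy, above the complex of the two partners. Beside it stands an 18.5 kcal/mol barrier at ωB97M-V/def2-TZVP//B3LYP-D3(BJ)/def2-SVP in the gas phase, in electronic energy, above the complex of the two partners.

Where does the transition state lie on the way? 44% of the stretch of the path in which the bonds change lies before the transition state. How far have the bond changes come there? Judged by how far the bond changes have come at the transition state, 31% on average (under 40% early, over 60% late), the transition state is early; the per cent of the stretch says where it lies on the way, which is another measure. Along the path the bonds change in one stage.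

What do C6-C2 and O3-C8 measure at the midpoint of the stretch? 50% of the way along the stretch of the path in which the bonds change, the electronic energy at B3LYP-D3(BJ)/def2-SVP in the gas phase lies 16.7 kcal/mol above the complex of the two partners; C6-C2 measures 2.17 Å (bond order 0.38), O3-C8 measures 1.98 Å (0.42).

How do C6-C2 and O3-C8 stand near the close of the stretch? 97% of the way along that stretch, the energy lies at -23.4 kcal/mol; C6-C2 measures 1.62 Å (bond order 0.91), O3-C8 measures 1.42 Å (1.00).

From the point at 97% of that stretch the energy has 15.3 kcal/mol yet to fall to the minimum at the product end of the path. For the whole step, the calculation gives a -38.7 kcal/mol reaction energy at B3LYP-D3(BJ)/def2-SVP in the gas phase, in electronic energy, between the minima at the two ends of the path.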